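We start at the board with what sits on the reacting atoms in `[CH:2]#[N+:4][O-:8].COc1ccc(C[C:9]#[CH:7])cc1>>COc1ccc(C[c:9]2[cH:2][n:4][o:8][cH:7]2)cc1`. C2 carries one hydrogen and a triple bond to N4. N4 carries O8, and the drawing puts the formal positive charge on N4 and the negative one on O8. C7 carries one hydrogen. C9 carries a methylene group, and that methylene links it to a benzene ring with a methoxy group in the para position. Partner A is `[CH:2]#[N+:4][O-:8]`, which bears C2, N4 and O8, and partner B is `[CH:7]#[C:9]Cc1ccc(OC)cc1`, which bears C7 and C9.

The step drawn here, read from left to right, is a 1,3-dipolar cycloaddition of a nitrile oxide to an alkyne.

Two bonds have to form: C2-C9 and O8-C7. On the right of the arrow we see a five-membered ring running through C2, N4, O8, C7 and C9, with the methylene group still on C9.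

What would one expect from these structures alone? The forecaster reasoned that a dipole with no substituent would be small, reactive and poorly stabilised. It thought the methylene would insulate the benzene ring from the triple bond. The methoxy group should then have essentially no influence on the reacting carbons. The forecaster reasoned that putting the dipole carbon onto the substituted carbon C9 would raise the barrier somewhat. It assumed that counting from the complex would add a little more. The forecaster expected C2-C9 to be shorter and further along in bond order than O8-C7. It reasoned that the dipole carbon had the larger orbital coefficient and would couple more strongly. The alkyl group on C9 should stretch C2-C9 slightly, but it should not reverse the order.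

Now we go to the saddle point. The optimised structure has C2-C9 at 2.19 Å and O8-C7 at 2.37 Å at the transition state. The forecast of 2.22 Å for C2-C9 was 0.03 Å too long, which counts as a hit. On the carbon-oxygen distance, the forecast of 2.30 Å for O8-C7 was 0.07 Å too short, which counts as a hit.

How far has each bond come? Here the charges are IAO charges and the bond orders are of Wiberg's kind, in the IAO basis, at B3LYP-D3(BJ)/def2-SVP. The calculation has a C2-C9 bond order of 0.28 at the transition state and an O8-C7 bond order of 0.21. C2-C9 has made 23% of its change in bond order, and O8-C7 has made 18% of its change in bond order. The blind forecast that C2-C9 would be further along than O8-C7 at the transition state stays open: the calculation does not settle it. Within the partners we find an N4-O8 bond order of 1.44 at the transition state, a C2-N4 bond order of 2.16 and a C9-C7 bond order of 2.60. On average the two forming bonds stand at 20% of their change in bond order, and the saddle point is early. The path runs in one stage.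

We need energies next, and unless something else is named, an energy here is an electronic energy at ωB97M-V/def2-TZVP on geometries from B3LYP-D3(BJ)/def2-SVP in the gas phase, and a barrier is counted from the complex of the two partners. What does it cost to bend each partner into shape? The electronic distortion energy of partner B at B3LYP-D3(BJ)/def2-SVP in the gas phase, 6.5 kcal/mol, is smaller than that of partner A, 17.8 kcal/mol. Set against those costs is an electronic interaction energy of -13.1 kcal/mol between the two distorted partners at the transition state at B3LYP-D3(BJ)/def2-SVP in the gas phase.

Which way do the frontier orbitals point between the partners? The gap from the HOMO of partner B to the LUMO of partner A at B3LYP-D3(BJ)/def2-SVP, 6.3 eV, is smaller than the gap from the HOMO of partner A to the LUMO of partner B at B3LYP-D3(BJ)/def2-SVP, 7.2 eV.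

How high is the climb? The calculation gives a barrier of 21.5 kcal/mol in electronic energy above the complex of the two partners at ωB97M-V/def2-TZVP//B3LYP-D3(BJ)/def2-SVP in the gas phase. The blind forecast of 13.5 kcal/mol for the barrier in electronic energy above the complex of the two partners at ωB97M-V/def2-TZVP//B3LYP-D3(BJ)/def2-SVP in the gas phase was 8.0 kcal/mol too low. And where does the step end? We arrive at a -77.5 kcal/mol reaction energy in electronic energy between the minima at the two ends of the path at ωB97M-V/def2-TZVP//B3LYP-D3(BJ)/def2-SVP in the gas phase.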